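At the reactant end of the path every bond still stands as drawn on the left of this scheme: `CO[C:4](=O)[C@@:8]1(C)[CH:2]=[CH:5][C:6](C2CC2)=[CH:7]1>>CO[C:4](=O)[C@H:7]1[C:8](C)=[CH:2][CH:5]=[C:6]1C1CC1`. The step drawn here, read from left to right, is a [1,5]-sigmatropic shift of an acyl group around a cyclopentadiene ring.

The reactant has a ring of five carbon atoms, with C8, C2, C5, C6 and C7 in that order around it. C8 is the one ring atom that carries no ring double bond. Besides its ring neighbours C2 and C7, it bears a methyl group and an ester group. The ester group is attached through its carbonyl carbon, C4, and ends in a methoxy group, which gives C8 four carbon neighbours. The drawing defines the configuration at C8. The ring double bonds are C5-C2 and C7-C6, and the single bond C6-C5 joins them. C6 carries a cyclopropyl group, while C2, C5 and C7 each carry one hydrogen. C7 has C8 on one side and C6 on the other, placing it between the carbon that holds the ester group and the carbon that holds the cyclopropyl group.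

Reading across the arrow, C4-C8 breaks and C4-C7 forms. The ester group keeps its carbonyl oxygen and its methoxy group in both drawings, and its point of attachment moves from C8 to the neighbouring ring atom. Around the ring, C8-C2 rises to a double bond and C6-C5 rises to a double bond. C7-C6 drops to a single bond, and C5-C2 drops to a single bond.

The product is an isomer of the reactant and again a cyclopentadiene, now with C7 as the ring atom that carries no ring double bond. C7 holds the ester group and its own hydrogen, and the drawing defines its configuration. C8 keeps its methyl group and is now a doubly bonded ring carbon, and C6 keeps its cyclopropyl group. No hydrogen changes its atom. In the product, the carbon that holds the ester group has a methyl-bearing carbon on one side and a cyclopropyl-bearing carbon on the other. In the reactant, its two neighbours were C2 and C7, each bearing hydrogen. The drawings fix the two ends of the path, and the points between them belong to the calculation.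

How far a bond has come means the share that it has made of its change in Wiberg bond order between the path's two ends; energies are electronic, at B3LYP-D3(BJ)/def2-SVP, in the gas phase, counted from the minimum at the reactant end of the path. This step's barrier is 27.3 kcal/mol and its reaction energy -4.9 kcal/mol. The saddle point in numbers: C4-C7 1.83 Å (bond order 0.46) and C4-C8 1.85 Å (bond order 0.47). The 184 steps of its class, computed alike, have a median of 49% for how far the two forming and breaking bonds have come at the saddle point, and eight of ten lie between 48% and 52%; here it is 49% on the mean: this step lies at that median. Cut in two at their median reaction energy, -2.7 kcal/mol, these steps stand so: the half with the lower reaction energies has its saddle points at a median of 49%, the other half at 50%: within a point of each other: in this class the two halves do not part; this step is of the half with the lower reaction energies. Three classes computed alike, in the order of their median reaction energies, each with that median and with the median of how far the bonds have come at its saddle points: 231 steps of the kind a diimide reduction of an alkene: -71.4 kcal/mol, 21%; 407 steps of the kind a 1,3-dipolar cycloaddition of a nitrone to an alkene: -20.2 kcal/mol, 39%; this step's own class, 184 steps: -2.7 kcal/mol, 49%. In this step's class the bonds have come within 3 points of the class's median in eight of ten or more of the steps: so much to allow for on a next step of the class.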